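`CC(C)(C)c1ccc(-[c:4]2[n:8][s:3][c:9](=O)[o:2]2)o1`

Ring carbon C4 carries a furan ring, and that furan bears a tert-butyl group. C9 carries an exocyclic oxygen. What stands next to these two carbons in the ring? C4 has N8 and O2 as neighbours, and C9 has S3 and O2. The whole step is drawn as `CC(C)(C)c1ccc(-[c:4]2[n:8][s:3][c:9](=O)[o:2]2)o1>>CC(C)(C)c1ccc([C:4]#[N+:8][S-:3])o1.O=[C:9]=[O:2]`. The step drawn here, read from left to right, is a loss of carbon dioxide from a 1,3,4-oxathiazol-2-one to a nitrile sulfide. Which bonds must go? C4-O2 and S3-C9 break, and the ring gives carbon dioxide and the nitrile sulfide `CC(C)(C)c1ccc(C#[N+][S-])o1`.

What height should a careful reader allow for this? The forecaster reasoned that two ring bonds would have to be disrupted while carbon dioxide would still be incomplete at the saddle point. It thought the electron-rich furan would delocalize the developing positive character and would lower the barrier. And the end of the step? The forecaster reasoned that the release of carbon dioxide and the new triple bond should favour the products. It also thought that a high-energy dipole with a weak nitrogen-sulfur bond should oppose them. The forecaster concluded that the step should be uphill in electronic energy, and it thought the furan should keep the climb in check.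

Any height needs its terms fixed first: energies are given in electronic energy at ωB97M-V/def2-TZVP//B3LYP-D3(BJ)/def2-SVP in the gas phase, unless something else is named, and a barrier is counted from the reactant at its lowest located minimum. The calculation places the saddle point at a barrier of 42.1 kcal/mol in electronic energy above the reactant at its lowest located minimum at ωB97M-V/def2-TZVP//B3LYP-D3(BJ)/def2-SVP in the gas phase. The blind forecast of 33.0 kcal/mol for the barrier in electronic energy above the reactant at its lowest located minimum at ωB97M-V/def2-TZVP//B3LYP-D3(BJ)/def2-SVP in the gas phase lies 9.1 kcal/mol under the calculated value.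

Is that the only number to ask for? Zero-point energy brings a barrier of 39.9 kcal/mol in electronic energy with zero-point energy above the reactant at its lowest located minimum at ωB97M-V/def2-TZVP//B3LYP-D3(BJ)/def2-SVP in the gas phase. The enthalpy of activation is the difference in enthalpy between the saddle point and the reactant. This quantity comes to a barrier of 40.4 kcal/mol in enthalpy above the reactant at its lowest located minimum at ωB97M-V/def2-TZVP//B3LYP-D3(BJ)/def2-SVP in the gas phase. The harmonic treatment yields a barrier of 38.0 kcal/mol in free energy (harmonic, 1 atm) above the reactant at its lowest located minimum at ωB97M-V/def2-TZVP//B3LYP-D3(BJ)/def2-SVP in the gas phase. Treating the low modes after Grimme yields a barrier of 38.8 kcal/mol in free energy (low modes after Grimme, 1 atm) above the reactant at its lowest located minimum at ωB97M-V/def2-TZVP//B3LYP-D3(BJ)/def2-SVP in the gas phase. The other standard state gives a barrier of 38.0 kcal/mol in free energy (harmonic, 1 M) above the reactant at its lowest located minimum at ωB97M-V/def2-TZVP//B3LYP-D3(BJ)/def2-SVP in the gas phase and a barrier of 38.8 kcal/mol in free energy (low modes after Grimme, 1 M) above the reactant at its lowest located minimum at ωB97M-V/def2-TZVP//B3LYP-D3(BJ)/def2-SVP in the gas phase.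

What does the choice of method do to the same structures? On the geometries optimised at B3LYP-D3(BJ)/def2-SVP, the saddle point's and those of the minima on both sides, the barrier in electronic energy above the reactant at its lowest located minimum in the gas phase comes to 34.7 kcal/mol at B3LYP-D3(BJ)/def2-SVP, 34.8 kcal/mol at B3LYP-D3(BJ)/6-31G(d), 41.3 kcal/mol at PBE0-D3(BJ)/def2-TZVP and 42.1 kcal/mol at ωB97M-V/def2-TZVP. Two comparisons with the level of the geometries remain. Going from B3LYP-D3(BJ)/def2-SVP to B3LYP-D3(BJ)/6-31G(d)//B3LYP-D3(BJ)/def2-SVP, in electronic energy in the gas phase, moves the barrier, counted from the reactant at its lowest located minimum, by 0.1 kcal/mol, which counts as about the same. Going from B3LYP-D3(BJ)/def2-SVP to PBE0-D3(BJ)/def2-TZVP//B3LYP-D3(BJ)/def2-SVP, in electronic energy in the gas phase, raises the barrier, counted from the reactant at its lowest located minimum, by 6.6 kcal/mol.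

What does a surrounding continuum do? Going from the gas phase to a conductor-like polarizable continuum model of toluene at B3LYP-D3(BJ)/def2-SVP, in electronic energy, moves the barrier, counted from the reactant at its lowest located minimum, by 0.6 kcal/mol, which counts as about the same, and going from the gas phase to the SMD (solvation model based on density) continuum model of toluene at B3LYP-D3(BJ)/def2-SVP, in electronic energy, lowers the barrier, counted from the reactant at its lowest located minimum, by 1.1 kcal/mol. A second solvent takes its turn: going from the gas phase to a conductor-like polarizable continuum model of acetonitrile at B3LYP-D3(BJ)/def2-SVP, in electronic energy, lowers the barrier, counted from the reactant at its lowest located minimum, by 1.3 kcal/mol, and going from the gas phase to the SMD (solvation model based on density) continuum model of acetonitrile at B3LYP-D3(BJ)/def2-SVP, in electronic energy, lowers the barrier, counted from the reactant at its lowest located minimum, by 1.6 kcal/mol.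

Where does the step lead? The path ends with a reaction energy of 7.7 kcal/mol in electronic energy between the minima at the two ends of the path at B3LYP-D3(BJ)/def2-SVP in the gas phase. It also carries a reaction energy of 17.6 kcal/mol in electronic energy between the minima at the two ends of the path at ωB97M-V/def2-TZVP//B3LYP-D3(BJ)/def2-SVP in the gas phase. The separate molecules give a reaction energy of 21.7 kcal/mol in electronic energy between the separate, relaxed molecules of the two sides at ωB97M-V/def2-TZVP//B3LYP-D3(BJ)/def2-SVP in the gas phase. The blind forecast of 6.0 kcal/mol for the reaction energy in electronic energy between the separate, relaxed molecules of the two sides at ωB97M-V/def2-TZVP//B3LYP-D3(BJ)/def2-SVP in the gas phase lies 15.7 kcal/mol under the calculated value.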